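`O=[C:7]([N:5]=[N+:9]=[N-:8])[C:6]1(C2OCCO2)CCCC1>>[N:8]#[N:9].O=[C:7]=[N:5][C:6]1(C2OCCO2)CCCC1`

`CCC(=O)[C:6]1([C:7](=O)[N:5]=[N+:9]=[N-:8])CCCC1>>CCC(=O)[C:6]1([N:5]=[C:7]=O)CCCC1.[N:9]#[N:8]`

One class holds both reactions shown: taken from left to right as drawn, either one is a Curtius rearrangement.

Both the 1,3-dioxolan-2-yl member and the propanoyl member start from a five-membered carbon ring with two groups on one ring carbon, and both end in the same kind of product pair: an isocyanate and a molecule of dinitrogen. That ring carbon is C6. On the left-hand side of each reaction, C6 carries the acyl azide: carbonyl carbon C7, then the chain N5, N9, N8. On the right-hand side, C6 carries the isocyanate through N5, and N8 and N9 stand apart as dinitrogen.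

Reading the two schemes as a chemist planning a route reads them, the right-hand side has one new bond, C6-N5. Two bonds are gone: C6-C7 and N5-N9. C7-N5 rises to a double bond, and N9-N8, drawn double on the left, is drawn triple on the right.

Now the one group that is changed. In the 1,3-dioxolan-2-yl member it is a saturated five-membered ring with two oxygens, joined to C6 through the carbon between those oxygens. In the propanoyl member it is a ketone carbonyl, its carbon joined to C6 and bearing an ethyl chain. In each member this group stands directly on C6, an atom whose bonds change, on both sides of the reaction. Its partner on C6 is C7 on the left-hand side and N5 on the right-hand side.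

Right-hand side less left-hand side, taken between the separate, relaxed molecules of the two sides: that is either member's reaction energy; gas phase and electronic energy are common to the four reaction energies; the four numbers rest on the structures optimised at B3LYP-D3(BJ)/def2-SVP; a difference of 1.0 kcal/mol or less is too close to call; above that, the lower reaction energy is the more negative or less positive one.

The 1,3-dioxolan-2-yl member has a reaction energy of -47.4 kcal/mol at B3LYP-D3(BJ)/def2-SVP, the propanoyl member one of -45.4 kcal/mol; the 1,3-dioxolan-2-yl member's reaction energy is the lower of the two, by 2.0 kcal/mol.

At ωB97M-V/def2-TZVP the 1,3-dioxolan-2-yl member shows a reaction energy of -56.8 kcal/mol, the propanoyl member one of -55.0 kcal/mol; the difference comes to 1.8 kcal/mol, and the lower value belongs to the 1,3-dioxolan-2-yl member.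

The propanoyl member's reaction energy less the 1,3-dioxolan-2-yl member's equals the energy of an exchange on paper, in which the propanoyl member's reaction runs forwards and the 1,3-dioxolan-2-yl member's backwards.

The 1,3-dioxolan-2-yl member's reaction energy shifts by -9.4 kcal/mol between B3LYP-D3(BJ)/def2-SVP and ωB97M-V/def2-TZVP; the propanoyl member's shifts by -9.6 kcal/mol; the difference between the two changes by 0.2 kcal/mol, from +2.0 kcal/mol to +1.8 kcal/mol.

The count for this class covers 297 pairs built from 203 reactions: by size, reaction energies shift by 9.1 kcal/mol in the median and differences change by 0.2 kcal/mol; eight in ten differences change by no more than 0.5 kcal/mol; a lower member can be named at B3LYP-D3(BJ)/def2-SVP in 148 pairs: at ωB97M-V/def2-TZVP the same member is lower in 135, the other in none, and the call is too close in 13; that count includes this pair.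

For one more pair from the class, carry the difference at B3LYP-D3(BJ)/def2-SVP over unchanged; eight times out of ten the difference at ωB97M-V/def2-TZVP lies within 0.5 kcal/mol of that; in 135 of the 148 ranked pairs the lower member stays the same; for a single reaction energy the median shift is 9.1 kcal/mol, two times the difference's 0.2 kcal/mol or more; whether either level is right in itself, these counts do not say.

This pair: a change of 0.2 kcal/mol in the difference, within the 0.5 kcal/mol that covers eight pairs in ten; the 1,3-dioxolan-2-yl member stays the lower member, at B3LYP-D3(BJ)/def2-SVP and at ωB97M-V/def2-TZVP.

How often such an estimate holds was counted on some computed cases of the class; for further cases it may hold less often.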